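Begin at the reactant end of the path, with the structures as drawn: `CC(=O)/[CH:1]=[N+:4](/C)[O-:8].C[C:2]#[C:7]c1ccoc1>>CC(=O)[C@H:1]1[N:4](C)[O:8][C:2](C)=[C:7]1c1ccoc1`

On the left stand two molecules. In `CC(=O)/[CH:1]=[N+:4](/C)[O-:8]` the carbon C1 carries an acetyl group and one hydrogen and is double-bonded to N4. N4 holds a methyl group and a formal positive charge, and its neighbour O8 holds a formal negative charge. In `C[C:2]#[C:7]c1ccoc1` a triple bond joins C2 to C7. C2 carries a methyl group, and C7 carries a furan ring, attached through one of the ring carbons. The step drawn here, read from left to right, is a 1,3-dipolar cycloaddition of a nitrone to an alkyne.

Reading the right side against the left, two bonds form: C1 is joined to C7, and O8 is joined to C2. C1, N4, O8, C2 and C7 then make a ring of five atoms. In that ring C1-N4 drops to a single bond. C7-C2, a triple bond on the left, is drawn double on the right.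

Reading the path takes a convention. Energies are given in electronic energy at B3LYP-D3(BJ)/def2-SVP in the gas phase and a barrier is counted from the complex of the two partners, unless something else is named. By bond order is meant the Wiberg bond order in the IAO basis, by charge the IAO charge. Two pairs of atoms are the ones to watch: C1 with C7, and O8 with C2. How far apart do the atoms of each pair stand on the climb, and what is the energy there? The point at 25% of the stretch of the path in which the bonds change has an electronic energy at B3LYP-D3(BJ)/def2-SVP in the gas phase of 16.3 kcal/mol above the complex of the two partners, with 2.45 Å for C1-C7 (bond order 0.14), 2.26 Å for O8-C2 (0.16).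

Where does the transition state lie? The transition state comes at 43% of the stretch of the path in which the bonds change. The atoms C1, N4, O8, C2 and C7 form a ring of five there, and the carbonyl group on C1 is s-trans: its oxygen lies on the side of its bond to C1 away from the double bond C1-N4.

How high is the barrier at that point? The climb comes out as a barrier that comes to 18.8 kcal/mol above the complex of the two partners, in electronic energy at B3LYP-D3(BJ)/def2-SVP in the gas phase. Beside it stands a barrier that comes to 20.3 kcal/mol above the complex of the two partners, in electronic energy at ωB97M-V/def2-TZVP//B3LYP-D3(BJ)/def2-SVP in the gas phase.

Is the transition state early or late? Early or late is judged here by the bond orders: on average the two forming bonds have come 32% of their way at the transition state (early under 40%, late over 60%), which makes it early; the place on the way, in per cent of the stretch, is a second measure. Along the path the bonds change in one stage.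

What do C1-C7 and O8-C2 look like near the close of the stretch? The point at 98% of the stretch of the path in which the bonds change has an electronic energy at B3LYP-D3(BJ)/def2-SVP in the gas phase of 23.0 kcal/mol below the complex of the two partners, with 1.61 Å for C1-C7 (bond order 0.92), 1.44 Å for O8-C2 (0.97). The path goes on beyond the point at 98% of that stretch: the energy there is still 14.2 kcal/mol above the minimum at the product end of the path. For the step, the calculation gives a reaction energy that comes to -37.2 kcal/mol between the minima at the two ends of the path, in electronic energy at B3LYP-D3(BJ)/def2-SVP in the gas phase.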